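Which number is "the barrier" of this step, when I keep seeing several for the same reaction?

Let us begin with the drawing: `COC(=O)[CH:6]=[N+:7]=[N-:1].COC(=O)[C:3]#[C:8]C(F)(F)F>>COC(=O)[C@@H:6]1[N:7]=[N:1][C:3](C(=O)OC)=[C:8]1C(F)(F)F`. In the diazo compound, C6 carries a hydrogen and an ester group and is bonded to N7, which is bonded to the terminal N1. In the alkyne, C3 carries an ester group, C8 carries a trifluoromethyl group, and a triple bond joins the two. The new bonds are C6-C8 and N1-C3, C6-N7 drops to a single bond, C8-C3 drops to a double bond, and the product is a five-membered ring.

As drawn, from left to right, this step is a 1,3-dipolar cycloaddition of a diazo compound to an alkyne.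

From the structures one would expect the ester on C3 and the trifluoromethyl group on C8 to make both alkyne carbons electron-poor. The forecaster reasoned that the diazo compound would remain the electron-rich partner despite its ester group. That should put the barrier below that of an unactivated alkyne. The forecaster judged that N1 on C3 and the trifluoromethyl group beside C6 would add some cost in the transition state. The forecaster reasoned that two strong new bonds would replace weaker pi bonds. It expected conjugation of the ring double bond with the ester group on C3 to add to the release of energy.

To answer you, we need one agreed way of counting. Energies are given in electronic energy at ωB97M-V/def2-TZVP//B3LYP-D3(BJ)/def2-SVP in the gas phase and a barrier is counted from the separated molecules, unless something else is named. On that footing the calculation gives a barrier that comes to 11.1 kcal/mol above the separated molecules, in electronic energy at ωB97M-V/def2-TZVP//B3LYP-D3(BJ)/def2-SVP in the gas phase. The blind forecast of 15.0 kcal/mol for the barrier in electronic energy above the separated molecules at ωB97M-V/def2-TZVP//B3LYP-D3(BJ)/def2-SVP in the gas phase turned out 3.9 kcal/mol too high.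

Now let us walk through the kinds of energy, all for the same saddle point. Zero-point energy brings us to a barrier that comes to 11.9 kcal/mol above the separated molecules, in electronic energy with zero-point energy at ωB97M-V/def2-TZVP//B3LYP-D3(BJ)/def2-SVP in the gas phase. The enthalpy of activation is the heat content of the transition state minus that of the starting molecules, with zero-point and thermal energy included. For enthalpy we have a barrier that comes to 11.6 kcal/mol above the separated molecules, in enthalpy at ωB97M-V/def2-TZVP//B3LYP-D3(BJ)/def2-SVP in the gas phase. Free energy gives a barrier that comes to 26.1 kcal/mol above the separated molecules, in free energy (harmonic, 1 atm) at ωB97M-V/def2-TZVP//B3LYP-D3(BJ)/def2-SVP in the gas phase. With the low modes treated after Grimme, we reach a barrier that comes to 26.7 kcal/mol above the separated molecules, in free energy (low modes after Grimme, 1 atm) at ωB97M-V/def2-TZVP//B3LYP-D3(BJ)/def2-SVP in the gas phase. The standard state is the next thing to vary. With the other standard state, the harmonic treatment gives a barrier that comes to 24.2 kcal/mol above the separated molecules, in free energy (harmonic, 1 M) at ωB97M-V/def2-TZVP//B3LYP-D3(BJ)/def2-SVP in the gas phase. The Grimme treatment of low modes, in that same standard state, gives a barrier that comes to 24.8 kcal/mol above the separated molecules, in free energy (low modes after Grimme, 1 M) at ωB97M-V/def2-TZVP//B3LYP-D3(BJ)/def2-SVP in the gas phase.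

So far the count has begun at the separated molecules. The two partners can also sit together as a complex, the minimum at the reactant end of the path. From there the calculation yields a barrier that comes to 18.2 kcal/mol above the complex of the two partners, in electronic energy at ωB97M-V/def2-TZVP//B3LYP-D3(BJ)/def2-SVP in the gas phase. In free energy, the same count yields a barrier that comes to 20.8 kcal/mol above the complex of the two partners, in free energy (harmonic, 1 atm) at ωB97M-V/def2-TZVP//B3LYP-D3(BJ)/def2-SVP in the gas phase. Every one of these numbers describes the same saddle point; what differs is the kind of energy and the zero.

Where does the step lead? The path has a reaction energy that comes to -45.4 kcal/mol between the minima at the two ends of the path, in electronic energy at ωB97M-V/def2-TZVP//B3LYP-D3(BJ)/def2-SVP in the gas phase. The geometry level shows a reaction energy that comes to -39.5 kcal/mol between the minima at the two ends of the path, in electronic energy at B3LYP-D3(BJ)/def2-SVP in the gas phase. The calculation finds a reaction energy that comes to -52.5 kcal/mol between the separate, relaxed molecules of the two sides, in electronic energy at ωB97M-V/def2-TZVP//B3LYP-D3(BJ)/def2-SVP in the gas phase. The blind forecast of -44.0 kcal/mol for the reaction energy in electronic energy between the separate, relaxed molecules of the two sides at ωB97M-V/def2-TZVP//B3LYP-D3(BJ)/def2-SVP in the gas phase turned out 8.5 kcal/mol too high.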